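The bonds I have to make in `N#CC[N:2]=[N+:7]=[N-:1].C/[CH:5]=[CH:3]/C=O>>C[C@H:5]1[N:2](CC#N)[N:7]=[N:1][C@@H:3]1C=O` are N2-C5 and N1-C3, and those are the only two new connections in the whole drawing. The step drawn here, read from left to right, is a 1,3-dipolar cycloaddition of an azide to an alkene.

Take the azide on the left. Its chain of three nitrogens runs N2, N7, N1. N2 carries the side group, N7 in the middle has the formal plus charge, and N1 at the open end has the formal minus charge. The side group on N2 is a methylene holding a cyano group, which puts the cyano carbon one atom away from N2.

The other molecule is an aldehyde with a carbon-carbon double bond between C5 and C3. C5 carries a methyl group and one hydrogen. C3 carries one hydrogen and the aldehyde group, whose carbonyl carbon is bonded straight to C3. The methyl group and the aldehyde group are drawn trans across the double bond.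

Now pair up the ends. N2, the nitrogen with the cyanomethyl group, goes onto C5, the carbon with the methyl group. N1 goes onto C3, the carbon with the aldehyde group. C5-C3 drops to a single bond, and N2-N7 drops to a single bond. N7-N1 is drawn as a double bond in the product. No bond breaks outright, and every atom of both molecules ends up in the one product.

That product is a ring of five atoms, running C5, N2, N7, N1, C3 and closing through the bond from C3 back to C5. It is neutral as drawn, with the formal charges on N7 and N1 gone. N2 now has three single bonds, to the methylene, to N7 and to C5. C5 keeps its methyl group and C3 keeps its aldehyde group, and both carbons are drawn as stereocentres. The cyano group and the aldehyde group come through untouched.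

At the saddle point the reacting atoms form a ring of five atoms. So the question for a practical chemist is this: how far along its path has this step got when it reaches the top?

How far a bond has come means the share that it has made of its change in Wiberg bond order between the path's two ends; energies are electronic, at B3LYP-D3(BJ)/def2-SVP, in the gas phase, counted from the complex of the two partners. The barrier comes to 19.1 kcal/mol, the reaction energy to -15.3 kcal/mol. The saddle point has N2-C5 at 2.01 Å (bond order 0.41) and N1-C3 at 2.28 Å (bond order 0.30). 37%: so far, on the mean, the two forming bonds have come at the saddle point; over 434 steps of the class, computed alike, the median is 35%, and the middle eight tenths run from 26% to 39%: this step lies inside that span. Halved at the median of their reaction energies, -21.0 kcal/mol, these steps show a median of 34% at the saddle points of the more downhill half and of 37% in the other half: in this class the bonds have come less far at the saddle points of the more downhill steps; this step is of the less downhill half. Beside two other classes computed alike, from the most downhill on, each with its median reaction energy and the median of how far the bonds have come at its saddle points: 205 steps of the kind a 1,3-dipolar cycloaddition of a nitrile sulfide to an alkyne: -75.4 kcal/mol, 18%; this step's own class, 434 steps: -21.0 kcal/mol, 35%; 73 steps of the kind a 1,5-shift of an acyl group between the two oxygens of an enol ester of a 1,3-dicarbonyl compound: +0.3 kcal/mol, 50%. On a next step of this step's class allow for 9 points to either side of the class's median: eight of ten or more of its steps lie within that; less far the more downhill that next step is.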